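Which bonds are made and broken in `C1O[C@@H:6]2[CH2:5][CH2:4][C@H:9]12>>C(O[CH:6]=[CH2:5])[CH:9]=[CH2:4]`: what becomes of C4-C5, C6-C9, C4-C9 and C5-C6, and what barrier does this take?

The steps of one class all share one pattern of changing bonds between the same elements; in this step two carbon-carbon bonds break and two carbon-carbon single bonds become double bonds; the members are steps that start from one molecule, taken from two public data sets and computed anew. Of a structure only the changing bonds, and which of them have an atom in common, decide on membership; 10 non-hydrogen atoms is the largest member's size.

C4-C5 breaks and C6-C9 breaks, while C4-C9 rises to a double bond and C5-C6 rises to a double bond. The reactant `[CH2:4]1[CH2:5][C@H:6]2OC[C@@H:9]12` is a fused bicycle of six ring atoms, with the C6-C9 bond as the shared edge of two four-membered rings. One ring is all carbon: C4, C5, C6 and C9. The other runs from C6 through the oxygen and an unlabelled methylene carbon to C9. C4 and C5 are methylene carbons, C6 and C9 each bear one hydrogen, and the oxygen sits directly on C6. At the saddle point the reacting atoms form a ring of four atoms. The product `[CH2:4]=[CH:9]CO[CH:6]=[CH2:5]`, an allyl vinyl ether, is open-chain: C6 now bears the oxygen, one hydrogen and the double bond to the terminal methylene C5, and C9 bears the methylene carbon on the oxygen, one hydrogen and the double bond to the terminal methylene C4.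

The geometries come from B3LYP-D3(BJ)/def2-SVP; the barriers, electronic energies in the gas phase, count from the minimum at the reactant end of the path. The barrier of this step: 77.0 kcal/mol at M06-2X/def2-TZVP; 79.5 kcal/mol at ωB97M-V/def2-TZVP; the move, +2.5 kcal/mol. Eight of ten of the 67 steps of its class computed alike show a move between -0.6 kcal/mol and +3.0 kcal/mol, with a median of +2.1 kcal/mol: this step lies inside that span. A median move of +2.1 kcal/mol is less than the scatter around it: the allowance counts for more than the median; the barrier at ωB97M-V/def2-TZVP of a next step computed alike is estimated by its barrier at M06-2X/def2-TZVP with the class's median added, give or take 2.7 kcal/mol: in the class itself that held for eight of ten or more of the steps. Taken as it is, this step's barrier at M06-2X/def2-TZVP misses the one at ωB97M-V/def2-TZVP by 2.5 kcal/mol; once the median is added the distance is 0.4 kcal/mol (the sum: 79.1 kcal/mol): within the allowance. This step is one of the 67 steps counted.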